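`CC(C)c1ccc(-[c:6]2[n:9][s:8][c:4](=O)[o:2]2)cc1`

The bonds that have to be broken are C6-O2 and S8-C4, in this reaction as drawn: `CC(C)c1ccc(-[c:6]2[n:9][s:8][c:4](=O)[o:2]2)cc1>>CC(C)c1ccc([C:6]#[N+:9][S-:8])cc1.O=[C:4]=[O:2]`. The step drawn here, read from left to right, is a loss of carbon dioxide from a 1,3,4-oxathiazol-2-one to a nitrile sulfide.

Cutting C6-O2 and S8-C4 opens a five-membered ring at two places and splits one molecule into two. The starting material, `CC(C)c1ccc(-[c:6]2[n:9][s:8][c:4](=O)[o:2]2)cc1`, is a single neutral molecule. Its ring runs carbon C6, nitrogen N9, sulfur S8, carbon C4, oxygen O2, and back to C6. C6 carries a benzene ring, and that benzene ring carries an isopropyl group para to C6. C4 carries a carbonyl oxygen outside the ring, which gives C4 three neighbours: S8, O2 and that oxygen. N9 and S8 carry nothing beyond their two ring neighbours.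

The right side holds two molecules. One is the nitrile sulfide `CC(C)c1ccc([C:6]#[N+:9][S-:8])cc1`, an open chain that runs from the benzene ring through C6 and N9 to S8. C6 has two neighbours there, the benzene ring and N9, and C6-N9 is drawn as a triple bond. N9 has a formal positive charge. S8 is a terminal atom with N9 as its one neighbour, and it has a formal negative charge. The other molecule is carbon dioxide, `O=[C:4]=[O:2]`, built from C4, O2 and the carbonyl oxygen. In it C4-O2 rises to a double bond, and C4 has two neighbours, both oxygen. No bond on the right joins two atoms that were apart on the left.

All energies are electronic energies in the gas phase; one set of geometries, optimised at B3LYP-D3(BJ)/def2-SVP, serves both levels; each reaction energy is taken between the separate, relaxed molecules of the two sides. At M06-2X/def2-TZVP this step's reaction energy is 17.1 kcal/mol; at ωB97M-V/def2-TZVP it is 21.7 kcal/mol: the reaction energy shifts by +4.6 kcal/mol. Over 261 counted steps of this class, the median shift is +4.7 kcal/mol, with eight of ten between +4.4 kcal/mol and +5.0 kcal/mol; this step, one of those counted, lies inside that span. With a further step of this class in hand, the reaction energy at ωB97M-V/def2-TZVP is estimated as the one at M06-2X/def2-TZVP plus 4.7 kcal/mol; 0.3 kcal/mol is the margin, as far as that span reaches from the median; what the margin covers is the shift's spread among the counted steps, not the error of either level. On this step: 17.1 kcal/mol plus 4.7 kcal/mol gives 21.8 kcal/mol; the value computed at ωB97M-V/def2-TZVP is 21.7 kcal/mol; the difference, 0.1 kcal/mol, is inside the margin.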